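`[H]/N=[CH:6]/[O:7][C:1](C)=[C:4](C)C`

Student: In this shift of the imine carbon from oxygen to carbon, what happens to the bonds along the way, and how high is the climb?

Let us begin with the ring of atoms in which the bonds change. It has four members: C1, C4, C6 and O7. In the reactant `[H]/N=[CH:6]/[O:7][C:1](C)=[C:4](C)C`, O7 links the imine carbon C6 to C1, and C1 is doubly bonded to C4, which carries two methyl groups. In the product `[H]/N=[CH:6]/[C:4](C)(C)[C:1](C)=[O:7]`, C6 is attached to C4, and C1 and O7 make up a ketone group. Reading one drawing against the other gives four changes. C4-C6 forms. C6-O7 breaks. C1-O7 rises to a double bond. C1-C4 drops to a single bond. The methyl groups and the nitrogen end of the imine are drawn alike on both sides.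

That leaves questions which the drawings cannot settle. Where on the path does the transition state lie? Does C6 let go of O7 and take hold of C4 in one motion, or does one bond run ahead of the other? And how high is the barrier?

Two conventions are needed for the walk: bond orders are Wiberg bond orders in the IAO basis and charges are IAO charges, and what follows is electronic energy at B3LYP-D3(BJ)/def2-SVP in the gas phase wherever nothing else is named, with each barrier counted from the minimum at the reactant end of the path.

Now start from the reactant end and keep your eye on C6, the atom that travels, and on its distances to its old partner O7 and its new partner C4. The calculation gives a snapshot on the climb: 26% into the stretch of the path in which the bonds change, the electronic energy at B3LYP-D3(BJ)/def2-SVP in the gas phase stands at 42.8 kcal/mol above the minimum at the reactant end of the path; C4-C6 is 2.37 Å long (bond order 0.07), C6-O7 is 1.53 Å long (0.83).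

Next, look at the same two contacts near the top of the path, where C6 is held between oxygen and carbon. There the calculation finds that 51% into that stretch the energy stands at 63.4 kcal/mol; C4-C6 is 2.18 Å long (bond order 0.28), C6-O7 is 1.88 Å long (0.31).

Where is the top itself? According to the calculation, the transition state comes at 48% of the stretch of the path in which the bonds change.

Then the height. The calculation gives a 63.8 kcal/mol barrier in electronic energy above the minimum at the reactant end of the path at B3LYP-D3(BJ)/def2-SVP in the gas phase. With the energy taken again on the same geometries, it gives a 63.9 kcal/mol barrier in electronic energy above the minimum at the reactant end of the path at ωB97M-V/def2-TZVP//B3LYP-D3(BJ)/def2-SVP in the gas phase.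

What remains is your question about the sequence of the two bonds at C6, and here the calculation finds that along the path C4-C6 lags behind C6-O7.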